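Let me run this one in my head, and begin with what the forecaster could see. It had the two structures, `C=C(OC/C=C/OC)N(C)C` and `C=C[C@H](CC(=O)N(C)C)OC`. It had the bonds that change, the level, the medium, and the word that the six reacting atoms form a boat-shaped ring at the transition state. It had no number of the calculation. I put the labels on: `CO/[CH:8]=[CH:6]/[CH2:2][O:5][C:7](N(C)C)=[CH2:4]>>CO[C@@H:8]([CH2:4][C:7](N(C)C)=[O:5])[CH:6]=[CH2:2]`.

I read the drawing. O5 links the methylene carbon C2 to C7. C7 carries the dimethylamino group and a double bond to the terminal carbon C4. On the other side C2 is joined to C6, and C6 has a double bond to C8, which carries the methoxy group. C4-C8 forms. O5-C2 breaks. C7-O5 rises to a double bond, C2-C6 rises to a double bond, C4-C7 drops to a single bond, C6-C8 drops to a single bond. One bond forms, one breaks, four change order. That is the whole bookkeeping.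

Now the forecast. The forecaster reasoned that the dimethylamino group on C7 pushes electron density toward C4 and O5. It expected this to make the carbon-oxygen bond easy to break. The breaking bond should then be clearly stretched at the transition state, while the new carbon-carbon bond should still be long. The forecaster thought that the methoxy group on C8 is a donor on the very carbon that C4 must attack. It took this for a mismatch that should push the barrier up somewhat, but that reading of the polarity is probably mistaken, since the methoxy group makes C6, not C8, the nucleophilic end of their double bond. The forecaster argued that a boat costs extra energy against a chair, so the barrier was expected to stand above the one it pictured for a chair. The forecaster judged that breaking would run on while making hangs back. It pictured the geometry between the two minima, so it guessed a central transition state.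

Now the calculation, one item at a time. I take geometry before energy. The optimised saddle point has a single imaginary frequency of 372i cm-1. I look at the new bond and find a C4-C8 distance of 2.48 Å at the transition state. On that length, the forecast of 2.35 Å for C4-C8 is 0.13 Å shorter than the calculated value and counts as a hit. For scale, the path ends with a C4-C8 distance of 1.55 Å at the product end of the path.

Next the bond that goes. It starts from an O5-C2 distance of 1.44 Å at the reactant end of the path. At the saddle point I find an O5-C2 distance of 1.95 Å at the transition state. The forecast of 2.05 Å for O5-C2 is 0.10 Å longer than the calculated value and counts as a hit.

How far has each bond come? I need a convention here: by bond order is meant the Wiberg bond order in the IAO basis, by charge the IAO charge, at B3LYP-D3(BJ)/def2-SVP. Computed this way, C4-C8 stands at 26% of its change in bond order at the transition state, and O5-C2 stands at 56% of its change in bond order. As an overall gauge, the two forming and breaking bonds have made 41% of their change in bond order on average. Where the saddle point lies on the path is the next question: the blind forecast that the transition state would be central holds: the saddle point is central.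

Now the energies. I fix the convention once: what follows is electronic energy at ωB97M-V/def2-TZVP on geometries from B3LYP-D3(BJ)/def2-SVP in the gas phase wherever nothing else is named, with each barrier counted from the reactant at its lowest located minimum. I begin with the far end of the path, where the calculation gives a reaction energy of -29.7 kcal/mol in electronic energy between the separate, relaxed molecules of the two sides at ωB97M-V/def2-TZVP//B3LYP-D3(BJ)/def2-SVP in the gas phase. What does the functional do to the climb? The geometry level itself yields a barrier in electronic energy above the reactant at its lowest located minimum at B3LYP-D3(BJ)/def2-SVP in the gas phase that comes to 21.2 kcal/mol. A second functional on the same structures has a barrier in electronic energy above the reactant at its lowest located minimum at M06-2X/def2-TZVP//B3LYP-D3(BJ)/def2-SVP in the gas phase that comes to 29.8 kcal/mol. The reference value is a barrier in electronic energy above the reactant at its lowest located minimum at ωB97M-V/def2-TZVP//B3LYP-D3(BJ)/def2-SVP in the gas phase that comes to 28.4 kcal/mol. Against this number, the blind forecast of 28.0 kcal/mol for the barrier in electronic energy above the reactant at its lowest located minimum at ωB97M-V/def2-TZVP//B3LYP-D3(BJ)/def2-SVP in the gas phase lies 0.4 kcal/mol under the calculated value and counts as a hit.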